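The alkene `[CH2:6]=[C:4](C)C` carries two methyl groups on C4, while its other alkene carbon, C6, is an unsubstituted methylene end. The second partner, `[H]/[N:1]=[C:3](\C)O`, has a carbon-nitrogen double bond in which C3 bears a methyl group and a hydroxyl group and N1 bears one hydrogen. In the product `C[C:4]1(C)[CH2:6][C:3](C)(O)[NH:1]1` these four atoms make up a saturated ring with one nitrogen in it. Two new bonds are needed for that: C3-C6 forms, and N1-C4 forms. C4-C6 drops to a single bond, and C3-N1 drops to a single bond as well. The labelled equation is `C[C:4](C)=[CH2:6].[H]/[N:1]=[C:3](\C)O>>C[C:4]1(C)[NH:1][C:3](C)(O)[CH2:6]1`. At the transition state the reacting atoms form a ring of four atoms.

From the structures alone, the forecaster reasoned that a four-centre addition of this kind would avoid a synchronous course and pass through a polar, uneven transition state. It reasoned that C6 should be the attacking end of the alkene, because the two methyl groups on C4 would support positive charge there. The forecaster pictured C3 as the end of the carbon-nitrogen double bond that would accept this attack, and it thought that N1 would then close onto C4. The carbon-carbon bond was therefore expected to change before the nitrogen-carbon bond, and the path was expected to run in two stages through one transition state. The forecaster argued that charge separation with no medium to support it should make the barrier high, and it thought that a small ring as product would offer no strong driving force. For the position, the forecaster expected a transition state in the middle of the path.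

Two conventions come before the numbers. On energies, unless something else is named, an energy here is an electronic energy at B3LYP-D3(BJ)/def2-SVP in the gas phase, and a barrier is counted from the complex of the two partners. On bonding, bond orders are Wiberg bond orders in the IAO basis.

The path is followed from the reactant end, and the thing to look at is the pair of contacts across the four-atom ring. At the start, 2% into the stretch of the path in which the bonds change, the electronic energy at B3LYP-D3(BJ)/def2-SVP in the gas phase stands at 51.1 kcal/mol above the complex of the two partners; C3-C6 is 2.23 Å long (bond order 0.07), N1-C4 is 2.22 Å long (0.04). The next question is how high the top of the path lies. The calculation finds a barrier of 64.8 kcal/mol in electronic energy above the complex of the two partners at B3LYP-D3(BJ)/def2-SVP in the gas phase. A single-point energy on the same geometry yields a barrier of 66.0 kcal/mol in electronic energy above the complex of the two partners at ωB97M-V/def2-TZVP//B3LYP-D3(BJ)/def2-SVP in the gas phase. Concerning the height, the blind forecast of 38.0 kcal/mol for the barrier in electronic energy above the complex of the two partners at B3LYP-D3(BJ)/def2-SVP in the gas phase lies 26.8 kcal/mol under the calculated value.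

Where on the path does this top lie? The blind forecast that the transition state would be central does not hold: judged by how far the bond changes have come, the transition state is early.

Beyond the top, the same two contacts are examined again near the middle of the stretch. There, 51% into the stretch of the path in which the bonds change, the electronic energy at B3LYP-D3(BJ)/def2-SVP in the gas phase stands at 53.1 kcal/mol above the complex of the two partners; C3-C6 is 1.91 Å long (bond order 0.73), N1-C4 is 1.96 Å long (0.67). How do the bond changes spread over the path? As to the course, the blind forecast that the path would run in two stages does not hold: along the path the bonds change in one stage. There remains the sequence of the two new bonds: the forecast that C3-C6 would change before N1-C4 along the path has the numbers leaning in its favour: the bond orders put C3-C6 ahead, though the lead is not large enough on every measure for a firm call.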